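What can be read off the structures without any calculation? `[CH2:1]=[CH:3][CH2:8][O:7][CH-:2][c:9]1ncco1` carries a formal negative charge on C2, and C2 has two heavy neighbours: C9, the ring carbon that sits between the ring oxygen and the ring nitrogen, and O7. O7 is bonded to C8, a methylene carbon, and C8 to C3, whose double bond runs to the terminal C1. In `[CH2:8]=[CH:3][CH2:1][C@@H:2]([O-:7])[c:9]1ncco1` the formal negative charge stands on O7, and C2 holds C1, C9, O7 and a hydrogen.

The step drawn here, read from left to right, is a [2,3]-Wittig rearrangement.

Which bonds have to change, as drawn? C1-C2 forms and C8-O7 breaks. C3-C8 rises to a double bond, and C1-C3 drops to a single bond. At the saddle point five of the six labelled atoms form a ring, C1, C2, O7, C8 and C3, with C9 outside it.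

The saddle point and the minima on both sides were optimised at B3LYP-D3(BJ)/def2-SVP, and every other level named below is a single point on those structures. Three things have to be known before anything is said about this step. How high is the barrier? How much energy separates the two sides? And what becomes of each number when the level is exchanged?

Unless something else is named, an energy here is an electronic energy at B3LYP-D3(BJ)/def2-SVP in the gas phase, and a barrier is counted from the reactant at its lowest located minimum. Between `C=CCO[CH-]c1ncco1` and the saddle point, the calculation finds a barrier in electronic energy above the reactant at its lowest located minimum at B3LYP-D3(BJ)/def2-SVP in the gas phase that comes to 5.5 kcal/mol. For the step as a whole it arrives at a -16.6 kcal/mol reaction energy in electronic energy between the separate, relaxed molecules of the two sides at B3LYP-D3(BJ)/def2-SVP in the gas phase.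

A sceptic asks next how much of each number belongs to the level. What does M06-2X/6-311+G(d,p) make of the same structures? The single points there yield a barrier in electronic energy above the reactant at its lowest located minimum at M06-2X/6-311+G(d,p)//B3LYP-D3(BJ)/def2-SVP in the gas phase that comes to 10.7 kcal/mol. For the two sides they yield a -19.9 kcal/mol reaction energy in electronic energy between the separate, relaxed molecules of the two sides at M06-2X/6-311+G(d,p)//B3LYP-D3(BJ)/def2-SVP in the gas phase. Which way has the barrier shifted, and by how much? Going from B3LYP-D3(BJ)/def2-SVP to M06-2X/6-311+G(d,p)//B3LYP-D3(BJ)/def2-SVP, in electronic energy in the gas phase, raises the barrier, counted from the reactant at its lowest located minimum, by 5.2 kcal/mol.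

One level remains, and the same questions go to it. Its single points come to a barrier in electronic energy above the reactant at its lowest located minimum at ωB97X-D/def2-SVP//B3LYP-D3(BJ)/def2-SVP in the gas phase that comes to 11.0 kcal/mol. Between the two sides they come to a -17.6 kcal/mol reaction energy in electronic energy between the separate, relaxed molecules of the two sides at ωB97X-D/def2-SVP//B3LYP-D3(BJ)/def2-SVP in the gas phase. And the shift in the barrier? Going from B3LYP-D3(BJ)/def2-SVP to ωB97X-D/def2-SVP//B3LYP-D3(BJ)/def2-SVP, in electronic energy in the gas phase, raises the barrier, counted from the reactant at its lowest located minimum, by 5.5 kcal/mol.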